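`[CH:8]#[N+:7][O-:3].CC(=O)O[C:5]1=[CH:2]CCCC1>>CC(=O)O[C@@:5]12CCCC[C@@H:2]1[CH:8]=[N:7][O:3]2`

`[CH:8]#[N+:7][O-:3].CC(=O)[C:5]1=[CH:2]CCCC1>>CC(=O)[C@@:5]12CCCC[C@@H:2]1[CH:8]=[N:7][O:3]2`

As drawn, from left to right, either reaction is a 1,3-dipolar cycloaddition of a nitrile oxide to an alkene.

The single change between the two structures lies on C5 of the ring: in the acetoxy member C5 carries an acetoxy group, bound to the ring through an oxygen atom, and in the acetyl member it carries an acetyl group, bound through its carbonyl carbon. The rest of the drawing is common to both members. The dipole is the parent nitrile oxide, in which C8 bears one hydrogen and is triply bonded to N7, and N7, with a positive formal charge, is bonded to O3, with a negative formal charge. The alkene is a six-membered carbon ring with a double bond C2-C5; C2 bears one hydrogen. In both members, C8-C2 forms between the nitrile oxide carbon and the ring carbon bearing hydrogen, and O3-C5 forms between the nitrile oxide oxygen and the substituted ring carbon. No bond is drawn as breaking outright: C2-C5 drops to a single bond, and C8-N7 is drawn triple on the left and double on the right. The varied group therefore stands directly on an atom that gains a bond. Each product is a neutral isoxazoline, its five-membered ring of C8, N7, O3, C5 and C2 fused to the six-membered carbon ring along C2-C5, with the varied group on the fusion atom C5.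

Either member's barrier starts from the separated molecules; gaps of 1.0 kcal/mol or less are left uncalled; the geometries come from B3LYP-D3(BJ)/def2-SVP for both levels; every barrier below is an electronic energy in the gas phase.

At B3LYP-D3(BJ)/def2-SVP the calculation gives 11.4 kcal/mol for the acetoxy member and 9.3 kcal/mol for the acetyl member; the acetyl member's is the lower by 2.1 kcal/mol.

At B3LYP-D3(BJ)/def2-TZVP one finds a barrier of 14.7 kcal/mol for the acetoxy member and of 12.5 kcal/mol for the acetyl member: the acetyl member has the lower barrier, by 2.2 kcal/mol.

Going from B3LYP-D3(BJ)/def2-SVP to B3LYP-D3(BJ)/def2-TZVP, the barrier of the acetoxy member moves by +3.3 kcal/mol, that of the acetyl member by +3.2 kcal/mol; the acetyl member's barrier less the acetoxy member's makes a gap of -2.1 kcal/mol before the change and of -2.2 kcal/mol after, a move of 0.1 kcal/mol.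

Across 781 counted pairs of 884 reactions in this class, a single barrier moves by a median of 2.8 kcal/mol, the gap of a pair by a median of 0.3 kcal/mol, signs left aside; eight of ten gaps stay within 0.7 kcal/mol; where the gap is called at B3LYP-D3(BJ)/def2-SVP, in 445 pairs, the order holds at B3LYP-D3(BJ)/def2-TZVP in 378, turns in none and is too close to call in 67; this pair is one of those counted.

If a further pair of this class is in question, the gap at B3LYP-D3(BJ)/def2-TZVP is usually found within 0.7 kcal/mol of the gap at B3LYP-D3(BJ)/def2-SVP; a single barrier is another matter: its median move, 2.8 kcal/mol, is at least twice the gap's, 0.3 kcal/mol; what is counted is what the change of level does to a pair's gap, not the error of either level.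

Worked on this pair: a move of 0.1 kcal/mol, within the allowance of 0.7 kcal/mol; the pair's order holds: the acetyl member has the lower barrier at B3LYP-D3(BJ)/def2-SVP and at B3LYP-D3(BJ)/def2-TZVP.

How often such an estimate holds was counted on some computed cases of the class; for further cases it may hold less often.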